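`CC[C:2]#[N+:3][S-:4].CS[CH:8]=[CH2:6]`

Two bonds have to be made in this step, C2-C8 and S4-C6, and you can read both off the reaction as drawn: `CC[C:2]#[N+:3][S-:4].CS[CH:8]=[CH2:6]>>CC[C:2]1=[N:3][S:4][CH2:6][C@@H:8]1SC`. Take the left-hand partner first. Read along it and you meet C2, N3 and S4 in a row. C2 carries an ethyl group and is triple-bonded to N3, N3 bears a formal plus charge, and S4 bears a formal minus charge. Now turn to the right-hand partner. It has a carbon-carbon double bond between C8 and C6; C8 carries a methylthio group, and C6 is a methylene end.

Now look across the arrow. C2 is joined to C8, and S4 is joined to C6. The product as drawn holds a five-membered ring. Walk round it and you meet C2, N3, S4, C6 and C8. The ethyl group is still on C2, and the methylthio group is still on C8. Keep an eye on two more bonds as well: C2-N3 is drawn triple on the left and double on the right, and C8-C6 drops to a single bond.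

As drawn, from left to right, this step is a 1,3-dipolar cycloaddition of a nitrile sulfide to an alkene.

We need some bookkeeping now: barriers are counted from the complex of the two partners; unless something else is named they are given in electronic energy, in the gas phase, at B3LYP-D3(BJ)/def2-SVP. For the bonds, the bond orders are of Wiberg's kind, in the IAO basis. The path runs in one stage.

So let us walk along that path. Take the pairs C2 with C8 and S4 with C6: where do they stand on the climb? 23% into the stretch of the path in which the bonds change, the electronic energy at B3LYP-D3(BJ)/def2-SVP in the gas phase stands at 12.2 kcal/mol above the complex of the two partners; C2-C8 is 2.44 Å long (bond order 0.13), S4-C6 is 2.80 Å long (0.15).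

Where does the transition state lie? The transition state comes at 39% of the stretch of the path in which the bonds change. Judged by how far the bond changes have come, the transition state is early.

And how high does the barrier stand? The calculation gives a barrier of 14.5 kcal/mol in electronic energy above the complex of the two partners at B3LYP-D3(BJ)/def2-SVP in the gas phase. Right beside it stands a barrier of 17.7 kcal/mol in electronic energy above the complex of the two partners at ωB97M-V/def2-TZVP//B3LYP-D3(BJ)/def2-SVP in the gas phase.

Now go back to C2-C8 and S4-C6: where do these two bonds stand on the far side of the transition state? 73% into the stretch of the path in which the bonds change, the electronic energy at B3LYP-D3(BJ)/def2-SVP in the gas phase stands at 3.3 kcal/mol below the complex of the two partners; C2-C8 is 1.75 Å long (bond order 0.81), S4-C6 is 2.41 Å long (0.74). At 73% of that stretch the path is not yet at its end: the energy there lies 31.7 kcal/mol above the minimum at the product end of the path. In the calculation, the step comes with a reaction energy of -35.0 kcal/mol in electronic energy between the minima at the two ends of the path at B3LYP-D3(BJ)/def2-SVP in the gas phase. On the same geometries the more reliable ωB97M-V/def2-TZVP gives this step a reaction energy of -42.6 kcal/mol.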